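Which bonds change, and between which labelled atoms, in the step `C/[C:8](=[N:6]\N)[CH:1](N)[C:5]#N>>C/[C:8]([N:6](N)[C:5]#N)=[CH:1]\N`? The answer starts at the reacting atoms of the reactant, an open-chain hydrazone with no formal charges. C1 bears a hydrogen and an amino group and stands between two carbons, the cyano carbon C5 and C8. C8 bears a methyl group and carries a double bond to N6, and N6 bears the amino group of the hydrazone. The bonds that change in this step: a carbon-nitrogen bond forms, a carbon-carbon bond breaks, a carbon-carbon single bond becomes a double bond and a carbon-nitrogen double bond becomes a single bond; the members of its class, steps that start from one molecule, drawn from a public data set and recomputed here, share this pattern. Membership goes by the changing bonds and by which of them share an atom, not by what else the molecule bears; the largest member has 10 non-hydrogen atoms. The cyano group shifts from C1 to N6 across the chain of reacting atoms. C1-C5 breaks and N6-C5 forms in the same step. C1-C8 rises to a double bond, and C8-N6 drops to a single bond. At the saddle point C1, C5, N6 and C8 form a ring of four atoms. The product `C/[C:8](=[CH:1]\N)[N:6](N)[C:5]#N` has its cyano group on N6, which now bears that group, the amino group and a single bond to C8. C1 now bears its hydrogen, its amino group and a double bond to C8, and C8 bears that double bond, the methyl group and N6. B3LYP-D3(BJ)/def2-SVP, gas phase, for energies, geometries and harmonic frequencies alike; in this class one molecule passes through the saddle point, and both barriers count from the minimum at the reactant end of the path. Vibrations keep half a quantum each even at absolute zero: the zero-point energy; its change on the way to the saddle point goes into the barrier. With zero-point energy the barrier of this step reads 57.1 kcal/mol, in electronic energy 59.0 kcal/mol: they differ by the correction, -1.9 kcal/mol. Four in five of 281 counted steps of the class show a correction from -3.2 kcal/mol to -1.4 kcal/mol, median -2.1 kcal/mol; this step's correction lies inside that range. Taking 2.1 kcal/mol off the electronic barrier of each of these steps gave the one with zero-point energy to within 1.1 kcal/mol in at least four cases in five: the margin to keep. What the median correction gives here, 56.9 kcal/mol, misses the computed 57.1 kcal/mol by 0.2 kcal/mol: inside the margin.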